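`C[C:9](=O)[O:4]/[CH:6]=[C:1](/Oc1ccccc1)[C:7](C)=[O:8]>>C[C:9](=O)[O:8]/[C:7](C)=[C:1](/Oc1ccccc1)[CH:6]=[O:4]`

`CC(C)C/[C:1](=[CH:6]/[O:4][C:9](C)=O)[C:7](C)=[O:8]>>CC(C)C/[C:1]([CH:6]=[O:4])=[C:7](\C)[O:8][C:9](C)=O`

As drawn, from left to right, either reaction is a 1,5-shift of an acyl group between the two oxygens of an enol ester of a 1,3-dicarbonyl compound.

A single group separates the two structures: the substituent on C1 is a phenoxy group in the phenoxy member and an isobutyl group in the isobutyl member, and the remaining atoms of the two reactants are the same. In either reactant, C1 is doubly bonded to C6, a carbon that carries one hydrogen and the ester oxygen O4. C1 is singly bonded to C7, the carbonyl carbon of a methyl ketone whose oxygen is O8. O4 is bonded to C9, the carbonyl carbon of the acetyl group. The phenoxy member attaches its group to C1 through an oxygen that carries a phenyl ring; the isobutyl member attaches its group through a methylene carbon, which leads on to a carbon with two methyl groups. In both reactions the acetyl group passes from O4 to O8: O4-C9 breaks and O8-C9 forms. In the same step, C6-O4 rises to a double bond, O8-C7 drops to a single bond, C7-C1 rises to a double bond and C1-C6 drops to a single bond. The varied group stands on C1, which takes part in neither the bond that forms nor the bond that breaks, and which is bonded to both C6 and C7. Each product is an aldehyde at C6 and an enol acetate at C7, where O8 carries the acetyl group and C7 carries the methyl group.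

At 1.0 kcal/mol or less a gap counts as too close to call; the kind of energy and the level stay the same throughout: electronic energy, at B3LYP-D3(BJ)/def2-SVP; the energies in both media rest on the geometries optimised in the gas phase; for either member a barrier is the height above the reactant at its lowest located minimum.

In the gas phase one finds a barrier of 14.6 kcal/mol for the phenoxy member and of 16.6 kcal/mol for the isobutyl member: the phenoxy member has the lower barrier, by 2.0 kcal/mol.

In a conductor-like polarizable continuum model of acetonitrile the calculation gives 14.7 kcal/mol for the phenoxy member and 17.1 kcal/mol for the isobutyl member; the gap is 2.4 kcal/mol, and the lower barrier is the phenoxy member's.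

Going from the gas phase to the conductor-like model of acetonitrile, the barrier of the phenoxy member moves by +0.1 kcal/mol, that of the isobutyl member by +0.5 kcal/mol: the gap (the isobutyl member's barrier less the phenoxy member's) goes from +2.0 kcal/mol to +2.4 kcal/mol and so moves by 0.4 kcal/mol.

Across 311 counted pairs of 235 reactions in this class, 0.5 kcal/mol is the median size of a barrier's move and 0.3 kcal/mol that of a gap's; eight of ten gaps move by 0.8 kcal/mol or less; the order that is called in the gas phase, in 175 pairs, stands in the conductor-like model of acetonitrile in 149, is turned round in none and is too close to call in 26; this pair is one of those counted.

For a further pair of this class, the gap in the gas phase stands for the gap in the conductor-like model of acetonitrile, give or take 0.8 kcal/mol in eight cases of ten; the barriers themselves move somewhat further: 0.5 kcal/mol in the median against 0.3 kcal/mol, less than twice as far; these numbers are on the change of medium alone, not on how true the continuum model is.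

Worked on this pair: a move of 0.4 kcal/mol, within the allowance of 0.8 kcal/mol; the order of the two holds, with the phenoxy member the lower in the gas phase as in the conductor-like model of acetonitrile.

How often such an estimate holds was counted on some computed cases of the class; for further cases it may hold less often.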